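`CCC[C:2](=[CH2:1])[CH2:8][S@@:9](C)=[O:6]>>CCC[C:2]([CH2:1][O:6][S:9]C)=[CH2:8]`

`C[S@:9]([CH2:8][C:2](C=O)=[CH2:1])=[O:6]>>C[S:9][O:6][CH2:1][C:2](C=O)=[CH2:8]`

Taken from left to right as drawn, each of the two reactions is a [2,3]-sigmatropic rearrangement of an allylic sulfoxide or selenoxide (the Mislow-Evans type).

In both reactions the left-hand side is an allylic sulfoxide: C1 is doubly bonded to C2, C2 carries C8, and C8 is bonded to the sulfur S9, which bears a methyl group and is doubly bonded to the oxygen O6. On the right-hand side of each reaction, C1 carries O6, and O6 is bonded to S9. The bond C1-O6 is new on the right-hand side, and the bond C8-S9 is gone. C2-C8 rises to a double bond, C1-C2 drops to a single bond, and S9-O6 drops to a single bond. The one group that is changed is the substituent on C2: a propyl group in the propyl member, a formyl group in the formyl member. On each side this group stands directly on C2, an atom whose bonds change, and is thereby next to C1 and C8.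

A difference of 1.0 kcal/mol or less is too close to call; above that, the lower reaction energy is the more negative or less positive one; both reaction energies are defined alike: the difference between the reactant and the product, each at its lowest located minimum, with the left-hand side subtracted; the structures of reactants and products were optimised once, at B3LYP-D3(BJ)/def2-SVP, and both levels use them; the reaction energies compared are electronic ones, for the gas phase. The propyl member has a reaction energy of 0.5 kcal/mol at M06-2X/def2-TZVP, the formyl member one of 1.6 kcal/mol; the propyl member's reaction energy is the lower of the two, by 1.1 kcal/mol. The propyl member's reaction energy at ωB97M-V/def2-TZVP amounts to 2.4 kcal/mol, the formyl member's to 3.5 kcal/mol; the difference comes to 1.1 kcal/mol, and the lower value belongs to the propyl member. The difference, the formyl member's reaction energy less the propyl member's, is what a formal exchange would cost or give: the formyl member's reaction forwards together with the propyl member's backwards. On going from M06-2X/def2-TZVP to ωB97M-V/def2-TZVP the reaction energy of the propyl member shifts by +1.9 kcal/mol, the one of the formyl member by +1.9 kcal/mol; the difference is +1.1 kcal/mol both times: unchanged to the tenth. Within the class (155 counted pairs from 130 reactions), one reaction energy shifts by 1.7 kcal/mol and a pair's difference by 0.3 kcal/mol (median sizes); in eight pairs out of ten the difference changes by 0.5 kcal/mol at most; 96 pairs can be ranked at M06-2X/def2-TZVP, and at ωB97M-V/def2-TZVP the ranking is unchanged in 83, reversed in none and lost, as too close, in 13; the pairs counted for the class include this pair. If a further pair from the class is to be judged, the difference at M06-2X/def2-TZVP serves as the estimate at ωB97M-V/def2-TZVP, to within 0.5 kcal/mol eight times out of ten; in 83 of the 96 ranked pairs the lower member stays the same; single reaction energies are shifted at least twice as much, 1.7 kcal/mol against 0.3 kcal/mol in the median; what is measured is the change of level, not the error of either level. In this pair the difference is the same to the tenth at both settings, within the rule's 0.5 kcal/mol; and the propyl member keeps the lower reaction energy from M06-2X/def2-TZVP to ωB97M-V/def2-TZVP.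

How often such an estimate holds was counted on some computed cases of the class; for further cases it may hold less often.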